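`C[N:2]=[N+:6]=[N-:5].c1coc(C[C:3]#[CH:4])n1>>C[n:2]1[n:6][n:5][cH:4][c:3]1Cc1ncco1`

`C=CC[N:2]=[N+:6]=[N-:5].c1coc(C[C:3]#[CH:4])n1>>C=CC[n:2]1[n:6][n:5][cH:4][c:3]1Cc1ncco1`

The pair shown is made of two reactions of a single class: from left to right as drawn, a 1,3-dipolar cycloaddition of an azide to an alkyne each time.

One group is all that changes between the two drawings: the methyl member has a methyl group on N2, and the allyl member has an allyl group on N2. On the left-hand side of each reaction stand two separate molecules. One is the organic azide, a chain of three nitrogens, N2, N6 and N5, with the group on the end atom N2. The other is the same alkyne in both members: C4 is its terminal carbon, carrying a hydrogen, and C3 is bonded through a methylene carbon to a five-membered ring with one oxygen and one nitrogen in it. On the right-hand side of each stands one molecule, a triazole, whose five-membered ring runs N2, N6, N5, C4, C3. That ring has two bonds the left-hand side lacks: N2-C3 and N5-C4. The C3-C4 triple bond is gone, and C3-C4 is now a ring bond. The changed group sits directly on N2, an atom of the new bond N2-C3, on both sides of the arrow. In the allyl member its methylene end is the carbon bonded to N2, and its carbon-carbon double bond stands one carbon away from N2.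

Both reaction energies are defined alike: the difference between the separate, relaxed molecules of the two sides, with the left-hand side subtracted; the same structures, those optimised at B3LYP-D3(BJ)/def2-SVP, are used at both levels; lower means more negative or less positive, and a lower member is named only where the two differ by more than 1.0 kcal/mol; neither the kind of energy nor the medium changes: each number is an electronic reaction energy in the gas phase.

For the reaction energy at B3LYP-D3(BJ)/def2-SVP the calculation returns -78.2 kcal/mol for the methyl member and -79.6 kcal/mol for the allyl member: the allyl member is lower in reaction energy by 1.4 kcal/mol.

At ωB97M-V/def2-TZVP the reaction energy of the methyl member is -77.3 kcal/mol and that of the allyl member -78.1 kcal/mol; neither is named as the lower, since 0.8 kcal/mol is too close to call.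

Subtracting the methyl member's reaction energy from the allyl member's gives the energy of a formal exchange: the allyl member's reaction forwards, the methyl member's backwards.

Between B3LYP-D3(BJ)/def2-SVP and ωB97M-V/def2-TZVP the shifts in reaction energy are +0.9 kcal/mol for the methyl member, +1.5 kcal/mol for the allyl member; the difference reads -1.4 kcal/mol at B3LYP-D3(BJ)/def2-SVP and -0.8 kcal/mol at ωB97M-V/def2-TZVP and so changes by 0.6 kcal/mol.

For this class the count runs over 420 pairs, which draw on 327 reactions: by size, reaction energies shift by 0.6 kcal/mol in the median and differences change by 0.4 kcal/mol; eight in ten differences change by no more than 0.8 kcal/mol; for the 264 pairs that can be ranked at B3LYP-D3(BJ)/def2-SVP, the ranking at ωB97M-V/def2-TZVP is the same in 237, reversed in none and too close to call in 27; this pair was itself counted.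

On a further pair from this class, take the difference as it stands at B3LYP-D3(BJ)/def2-SVP and use that value at ωB97M-V/def2-TZVP: eight pairs out of ten stay within 0.8 kcal/mol; the lower member stays the lower in 237 of 264 pairs that can be ranked; one reaction energy alone shifts by 0.6 kcal/mol in the median, more than the 0.4 kcal/mol of a difference but short of double; agreement between the two settings is counted; the accuracy of either level is a separate matter.

Held against that rule, this pair's difference changes by 0.6 kcal/mol, within the rule's 0.8 kcal/mol; the allyl member lies lower at B3LYP-D3(BJ)/def2-SVP, while at ωB97M-V/def2-TZVP no lower member can be named.

How often such an estimate holds was counted on some computed cases of the class; for further cases it may hold less often.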